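`c1ccc([CH:2]=[N+:1]=[N-:7])cc1.FC(F)(F)[C:5]#[CH:9]>>FC(F)(F)[C:5]1=[CH:9][C@@H:2](c2ccccc2)[N:1]=[N:7]1`

`CC(C)(C)[CH:2]=[N+:1]=[N-:7].FC(F)(F)[C:5]#[CH:9]>>CC(C)(C)[C@@H:2]1[N:1]=[N:7][C:5](C(F)(F)F)=[CH:9]1`

The two reactions shown share their class: either one, taken from left to right as drawn, is a 1,3-dipolar cycloaddition of a diazo compound to an alkyne.

The phenyl member and the tert-butyl member share one partner on the left-hand side, the alkyne `FC(F)(F)[C:5]#[CH:9]`: C5 carries the trifluoromethyl group, C9 carries a hydrogen, and a triple bond joins the two. The other partner is a diazo compound in each case, with C2 bonded to N1 and N1 bonded to N7, a positive formal charge on N1 and a negative one on N7. For the phenyl member this partner is `c1ccc([CH:2]=[N+:1]=[N-:7])cc1`, and for the tert-butyl member it is `CC(C)(C)[CH:2]=[N+:1]=[N-:7]`. The right-hand side holds one molecule in each reaction, `FC(F)(F)[C:5]1=[CH:9][C@@H:2](c2ccccc2)[N:1]=[N:7]1` for the phenyl member and `CC(C)(C)[C@@H:2]1[N:1]=[N:7][C:5](C(F)(F)F)=[CH:9]1` for the tert-butyl member, built on a five-membered ring of C2, C9, C5, N7 and N1. Two bonds are new on this side, C2-C9 and N7-C5. No bond between the labelled atoms is gone outright: C2-N1 drops to a single bond, C9-C5 drops to a double bond, and the formal charges on N1 and N7 are absent.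

The one group that is changed is the substituent on C2, phenyl in the phenyl member and tert-butyl in the tert-butyl member. On the left-hand side it sits directly on C2, an atom whose bonds change, beside a hydrogen. On the right-hand side it sits on that same atom, now a ring carbon bonded to N1 and C9.

Reactants and products keep their gas-phase structures, and the solvent model is applied to these in a single-point calculation; only the medium changes; the reaction energies stay electronic and at B3LYP-D3(BJ)/def2-SVP; two reaction energies within 1.0 kcal/mol of each other are too close to call; otherwise the more negative one is named as the lower; right-hand side less left-hand side, taken between the separate, relaxed molecules of the two sides: that is either member's reaction energy.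

In the gas phase the reaction energy of the phenyl member is -53.0 kcal/mol and that of the tert-butyl member -61.9 kcal/mol: the tert-butyl member is lower in reaction energy by 8.9 kcal/mol.

The reaction energies in a conductor-like polarizable continuum model of toluene are -53.8 kcal/mol (the phenyl member) and -62.6 kcal/mol (the tert-butyl member): a difference of 8.8 kcal/mol, and the tert-butyl member lies lower.

The difference, the tert-butyl member's reaction energy less the phenyl member's, is itself a reaction energy: that of a formal exchange, the tert-butyl member's reaction run forwards and the phenyl member's run backwards.

The phenyl member's reaction energy shifts by -0.8 kcal/mol between the gas phase and the conductor-like model of toluene; the tert-butyl member's shifts by -0.7 kcal/mol; with its sign, the difference is -8.9 kcal/mol before and -8.8 kcal/mol after the change, 0.1 kcal/mol apart.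

For 329 pairs from 315 reactions of the class, by size, reaction energies shift by 0.5 kcal/mol in the median and differences change by 0.3 kcal/mol; eight in ten differences change by no more than 0.8 kcal/mol; ranking is possible in the gas phase for 261 pairs: in the conductor-like model of toluene the ranking comes out the same in 241, opposite in none, too close to call in 20; that count includes this pair.

If a further pair from the class is to be judged, the difference in the conductor-like model of toluene can be put equal to the one in the gas phase, a rule that is off by 0.8 kcal/mol or less eight times out of ten; the lower member stays the lower in 241 of 261 pairs that can be ranked; the 0.3 kcal/mol of a difference compares with 0.5 kcal/mol for a reaction energy on its own: larger, though not double; the 0.8 kcal/mol reflects how the differences scatter, not how accurate the continuum model is.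

This pair: a change of 0.1 kcal/mol in the difference, within the 0.8 kcal/mol that covers eight pairs in ten; in the gas phase as in the conductor-like model of toluene, the lower reaction energy belongs to the tert-butyl member.

How often such an estimate holds was counted on some computed cases of the class; for further cases it may hold less often.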